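At the reactant end of the path, before any bond has started to change, the reaction as drawn is `FC(F)(F)C(F)(F)[CH:5]=[CH2:3].FC(F)(F)[C:2](=[O:4])[O:10][OH:8]>>FC(F)(F)C(F)(F)[C@@H:5]1[CH2:3][O:8]1.FC(F)(F)[C:2]([OH:4])=[O:10]`. As drawn, from left to right, this step is an epoxidation of an alkene by a peracid (the Prilezhaev reaction). The alkene `[CH2:3]=[CH:5]C(F)(F)C(F)(F)F` is a terminal alkene: its double bond joins C5, which carries one hydrogen, and C3, a methylene end with two hydrogens. C5 bears the pentafluoroethyl group, attached through its difluoromethylene carbon, and the trifluoromethyl group of that substituent stands next to this carbon. C3 bears no substituent, so the two alkene carbons differ, one substituted and one not. The peracid `[O:4]=[C:2]([O:10][OH:8])C(F)(F)F` is trifluoroperacetic acid. Its carbonyl carbon C2 carries the trifluoromethyl group, the doubly bonded O4 and the singly bonded O10. O10 is joined to O8, and O8 carries H8, so the chain runs from C2 through O10 and O8 to H8, with O8 as the oxygen that bears the hydrogen.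

Setting the two sides of the reaction against each other, three bonds form and two break. C3-O8 forms and C5-O8 forms, so O8 bridges the two alkene carbons and a three-membered ring of C3, C5 and O8 closes. C3-C5 drops to a single bond. This ring is the epoxide `FC(F)(F)C(F)(F)[C@@H:5]1[CH2:3][O:8]1`, in which C5 keeps its pentafluoroethyl group and its hydrogen, C3 remains a methylene group, and C5 is drawn as a stereocentre. O8 has to part from the peracid: O8-O10 breaks and O8-H8 breaks. H8 passes to O4, the carbonyl oxygen of the peracid: H8-O4 forms. The carbonyl group changes place in the same step: C2-O4 drops to a single bond and O10-C2 rises to a double bond. The carboxylic acid `[O:10]=[C:2]([OH:4])C(F)(F)F` is trifluoroacetic acid, with the trifluoromethyl group on C2 as before, O4 now the hydroxyl oxygen bearing the former H8, and O10 now the carbonyl oxygen. The oxygen delivered to the alkene is thus O8, the one that carried the hydrogen, and O4 and O10 exchange their roles on C2.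

Counted from the complex of the two partners, the energies are electronic, at B3LYP-D3(BJ)/def2-SVP in the gas phase; how far a bond has come is measured by the share made of its change in Wiberg bond order from end to end of the path. 21.0 kcal/mol is the barrier, -54.2 kcal/mol the reaction energy. At the saddle point C3-O8 measures 2.05 Å (bond order 0.35), C5-O8 measures 2.00 Å (bond order 0.35), H8-O4 measures 1.63 Å (bond order 0.15), O8-H8 measures 1.02 Å (bond order 0.70) and O8-O10 measures 1.86 Å (bond order 0.50). On the mean the several forming and breaking bonds have come 30% of their way at the saddle point; the 120 steps of its class computed alike show a median of 28%, eight of ten between 23% and 32%: this step lies inside that span. These steps split at their median reaction energy, -52.6 kcal/mol: the more downhill half has its saddle points at a median of 27%, the other half at 29%: in this class the bonds have come less far at the saddle points of the more downhill steps; this step is of the more downhill half. Three classes computed alike, in the order of their median reaction energies, each with that median and with the median of how far the bonds have come at its saddle points: this step's own class, 120 steps: -52.6 kcal/mol, 28%; 2,117 steps of the kind a Claisen-type [3,3]-sigmatropic rearrangement of an allyl vinyl or allyl aryl ether, sulfide or amine: -16.3 kcal/mol, 44%; 210 steps of the kind a Diels-Alder reaction of an azine with an alkene: -7.0 kcal/mol, 42%. Within 5 points of the median of this step's class: there lie eight of ten or more of its steps, and so much a next step of the class has to allow for; less far the more downhill that next step is. At the more reliable ωB97M-V/def2-TZVP the median reaction energy for the Diels-Alder reaction of an azine with an alkene would be about -13 kcal/mol in place of -7.0 kcal/mol.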